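Let us start with the bonds that have to change, and read them off the board: `C[C:8](C)=[CH:4][NH:3][CH:7]=O>>[H]/[N:3]=[CH:4]/[C:8](C)(C)[CH:7]=O`. C8-C7 forms and N3-C7 breaks. That is the whole of the making and breaking. On the reactant side, C7 is the formyl carbon, held by N3. On the product side, C7 is held by C8, the carbon that carries the two methyl groups. So the formyl group travels from N3 to C8, across C4.

The bonds between those atoms have to adjust as well: N3-C4 rises to a double bond, and C8-C4 drops to a single bond. We count neighbours to check the drawing. C8 starts with three neighbours and ends with four. N3 keeps its hydrogen, C4 keeps its own, and C7 keeps its oxygen and its hydrogen. The two methyl groups stay on C8. At the saddle point the reacting atoms form a ring of four atoms: N3, C4, C8 and C7.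

The saddle point and the minima on both sides were optimised at B3LYP-D3(BJ)/def2-SVP in gas phase. Every other level we look at today is a single point on those geometries, so its name carries the name of the optimisation behind it.

How high does this saddle point stand above the reactant end of the path? How far does that height differ from level to level? And how far apart do the two ends of the path lie at each level? We leave these open for a moment.

Barriers are counted from the minimum at the reactant end of the path; unless something else is named they are given in electronic energy, in the gas phase, at B3LYP-D3(BJ)/def2-SVP.

We take the shifts before the barriers themselves, starting with the dispersion term. On this saddle point, at B3LYP-D3(BJ)/def2-SVP, in electronic energy, the D3(BJ) dispersion term moves the barrier, counted from the minimum at the reactant end of the path, by 0.5 kcal/mol, which counts as about the same. The next shift brings another functional and another basis set. For this step, in electronic energy in the gas phase, the change from B3LYP-D3(BJ)/def2-SVP to M06-2X/def2-TZVP//B3LYP-D3(BJ)/def2-SVP raises the barrier, counted from the minimum at the reactant end of the path, by 2.7 kcal/mol.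

Now the barriers themselves, in the same order, with the geometry's own level at the head of the row. With the saddle point and the minima on both sides kept as optimised at B3LYP-D3(BJ)/def2-SVP, the barrier in electronic energy above the minimum at the reactant end of the path in the gas phase comes to 67.3 kcal/mol at B3LYP-D3(BJ)/def2-SVP, 67.8 kcal/mol at B3LYP/def2-SVP, 70.0 kcal/mol at M06-2X/def2-TZVP and 68.4 kcal/mol at ωB97M-V/def2-TZVP.

That leaves the two ends of the path, the reactant `CC(C)=CNC=O` and the product `[H]/N=C/C(C)(C)C=O`. The step comes with a reaction energy of 15.4 kcal/mol in electronic energy between the minima at the two ends of the path at B3LYP-D3(BJ)/def2-SVP in the gas phase. Next on the board stands a reaction energy of 16.3 kcal/mol in electronic energy between the minima at the two ends of the path at B3LYP/def2-SVP//B3LYP-D3(BJ)/def2-SVP in the gas phase. Then comes a reaction energy of 13.3 kcal/mol in electronic energy between the minima at the two ends of the path at M06-2X/def2-TZVP//B3LYP-D3(BJ)/def2-SVP in the gas phase. The row ends with a reaction energy of 11.4 kcal/mol in electronic energy between the minima at the two ends of the path at ωB97M-V/def2-TZVP//B3LYP-D3(BJ)/def2-SVP in the gas phase.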